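Read the drawing `C[C:8](/[CH:3]=[C:7](/c1ccccc1)[CH:6]=[CH2:2])=[C:5]=O>>C[C:8]1=[CH:3][C:7](c2ccccc2)=[CH:6][CH2:2][C:5]1=O` by its groups: a methyl group sits on C8, right beside the ketene carbon C5, a phenyl group sits on C7 in the middle of the chain, and C2 is a methylene end with two hydrogens. The step drawn here, read from left to right, is a six-electron ring closure of a dienylketene to a cyclohexa-2,4-dienone.

In the reactant `[CH2:2]=[CH:6]/[C:7](=[CH:3]\[C:8](C)=[C:5]=O)c1ccccc1`, C5 carries the oxygen by a double bond and is joined to C8 by a second double bond. From C8 the chain runs through C3, which bears one hydrogen, to C7, and on through C6, also with one hydrogen, to C2. C3-C7 and C6-C2 are drawn as double bonds. The new bond C5-C2 joins the ketene carbon to the methylene end. C5-C8 drops to a single bond, and C8-C3 rises to a double bond. C3-C7 drops to a single bond, C7-C6 rises to a double bond, and C6-C2 drops to a single bond. The product `C[C:8]1=[CH:3][C:7](c2ccccc2)=[CH:6][CH2:2][C:5]1=O` has a new six-membered carbon ring, in which C5 is a ketone carbon bonded to C2 and C8, and C2 is a ring methylene bonded to C5 and C6.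

Electronic energies in the gas phase, barriers from the minimum at the reactant end of the path; both levels on geometries from B3LYP-D3(BJ)/def2-SVP. Between B3LYP-D3(BJ)/def2-SVP and B3LYP-D3(BJ)/def2-TZVP this step's barrier moves by +1.0 kcal/mol: from 6.2 kcal/mol to 7.2 kcal/mol. Of its class 62 steps are computed alike: for them that move has a median of +1.0 kcal/mol, and eight of ten lie between +0.8 kcal/mol and +1.2 kcal/mol: this step lies inside that span. What carries over to a next step computed alike is the barrier at B3LYP-D3(BJ)/def2-SVP plus the class's median, with an allowance of 0.2 kcal/mol, as an estimate of the barrier at B3LYP-D3(BJ)/def2-TZVP: it held in eight of ten or more of these steps. This step's own barriers, 6.2 kcal/mol at B3LYP-D3(BJ)/def2-SVP and 7.2 kcal/mol at B3LYP-D3(BJ)/def2-TZVP, differ by 1.0 kcal/mol; once the median is added the distance is 0.0 kcal/mol (the sum: 7.2 kcal/mol): within the allowance. This step is one of the 62 steps counted.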